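The bonds that have to break in `Br[C:7]1=[CH:8][C@H:2]2O[C@@H:6]1[CH:4]=[CH:1]2>>Br[c:7]1[cH:8][cH:2]o[cH:6]1.[CH:1]#[CH:4]` are C2-C1 and C6-C4. No bond forms between atoms that stand apart in the reactant. C2, C8, C7, C6 and the bridging oxygen make up a five-membered ring as drawn, and this ring stays whole, with the bromine still on C7.

What becomes of the remaining bonds? Inside the ring, C2-C8 rises to a double bond and C7-C6 rises to a double bond, while C8-C7 drops to a single bond. Outside the ring, C4-C1 rises to a triple bond. C1 and C4 then leave as `C#C`, and the ring remains as `Brc1ccoc1`. As drawn, from left to right, this step is a retro-Diels-Alder loss of an alkyne from a 7-oxanorbornadiene to a furan.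

How high is the barrier to this change, and what is the reaction energy? The saddle point and the minima on both sides were optimised at B3LYP-D3(BJ)/def2-SVP. Every other level taken up below is a single point on those geometries. Unless something else is named, an energy here is an electronic energy at B3LYP-D3(BJ)/def2-SVP in the gas phase, and a barrier is counted from the reactant at its lowest located minimum. The calculation gives the step a barrier of 37.3 kcal/mol in electronic energy above the reactant at its lowest located minimum at B3LYP-D3(BJ)/def2-SVP in the gas phase. For the two sides of the equation, it comes to a 15.5 kcal/mol reaction energy in electronic energy between the separate, relaxed molecules of the two sides at B3LYP-D3(BJ)/def2-SVP in the gas phase.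

What does B3LYP/6-31G(d) give on the same structures? Its single point yields a barrier of 39.4 kcal/mol in electronic energy above the reactant at its lowest located minimum at B3LYP/6-31G(d)//B3LYP-D3(BJ)/def2-SVP in the gas phase. For the whole step the computed value is a 13.4 kcal/mol reaction energy in electronic energy between the separate, relaxed molecules of the two sides at B3LYP/6-31G(d)//B3LYP-D3(BJ)/def2-SVP in the gas phase. Set against B3LYP-D3(BJ)/def2-SVP, B3LYP/6-31G(d)//B3LYP-D3(BJ)/def2-SVP raises the barrier, counted from the reactant at its lowest located minimum, by 2.1 kcal/mol, both in electronic energy in the gas phase.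

Which numbers belong to B3LYP-D3(BJ)/def2-TZVP, where the basis set is the one thing changed from the level of the geometries? The saddle point stands there at a barrier of 35.6 kcal/mol in electronic energy above the reactant at its lowest located minimum at B3LYP-D3(BJ)/def2-TZVP//B3LYP-D3(BJ)/def2-SVP in the gas phase. The two sides of the step are separated by an 11.2 kcal/mol reaction energy in electronic energy between the separate, relaxed molecules of the two sides at B3LYP-D3(BJ)/def2-TZVP//B3LYP-D3(BJ)/def2-SVP in the gas phase. Set against B3LYP-D3(BJ)/def2-SVP, B3LYP-D3(BJ)/def2-TZVP//B3LYP-D3(BJ)/def2-SVP lowers the barrier, counted from the reactant at its lowest located minimum, by 1.7 kcal/mol, both in electronic energy in the gas phase.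

One more level remains to be asked about. PBE0-D3(BJ)/def2-SVP keeps the basis set of the geometries and changes the functional. This single point gives a barrier of 42.9 kcal/mol in electronic energy above the reactant at its lowest located minimum at PBE0-D3(BJ)/def2-SVP//B3LYP-D3(BJ)/def2-SVP in the gas phase. Its value for the whole step is a 24.6 kcal/mol reaction energy in electronic energy between the separate, relaxed molecules of the two sides at PBE0-D3(BJ)/def2-SVP//B3LYP-D3(BJ)/def2-SVP in the gas phase. Set against B3LYP-D3(BJ)/def2-SVP, PBE0-D3(BJ)/def2-SVP//B3LYP-D3(BJ)/def2-SVP raises the barrier, counted from the reactant at its lowest located minimum, by 5.6 kcal/mol, both in electronic energy in the gas phase.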